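`C[N-:4][N+:5]#[C:2]c1c(F)c(F)c(F)c(F)c1F.C1C[C:7](=[O:9])C1`

A methyl group sits on N4, a pentafluorophenyl ring sits on C2, and two ring methylene groups flank C7: `C[N-:4][N+:5]#[C:2]c1c(F)c(F)c(F)c(F)c1F.C1C[C:7](=[O:9])C1>>C[N:4]1[N:5]=[C:2](c2c(F)c(F)c(F)c(F)c2F)[O:9][C:7]12CCC2`. As drawn, from left to right, this step is a 1,3-dipolar cycloaddition of a nitrile imine to a carbonyl group.

What is the molecule that carries the nitrogen atoms? It is `C[N-:4][N+:5]#[C:2]c1c(F)c(F)c(F)c(F)c1F`, an open chain of N4, N5 and C2. N4 carries the negative formal charge and is bonded to the methyl group and to N5. N5 carries the positive formal charge and is joined to C2 by a triple bond. The aryl ring on C2 has a fluorine atom on each of its five remaining carbons.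

What is its partner? It is cyclobutanone, `C1C[C:7](=[O:9])C1`, a four-membered carbon ring. The carbonyl group consists of C7 and O9, and C7 is a member of the ring.

What stands on the product side? A single molecule, `C[N:4]1[N:5]=[C:2](c2c(F)c(F)c(F)c(F)c2F)[O:9][C:7]12CCC2`, with no formal charge on any atom. It contains a five-membered ring of N4, N5, C2, O9 and C7. C7 is the one atom which that ring shares with the four-membered carbon ring, a spiro centre.

Which bonds are new? Two bonds form: C2-O9 and N4-C7.

Which bonds are gone? No bond breaks outright. O9-C7 drops to a single bond, and the triple bond C2-N5 of the reactant side stands as a double bond on the product side.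

Electronic energies in the gas phase are used throughout; by reaction energy is meant the difference between the separate, relaxed molecules of the two sides; the geometries come from B3LYP-D3(BJ)/def2-SVP and stay the same at both levels. This step's reaction energy is -41.1 kcal/mol at B3LYP/def2-SVP and -48.4 kcal/mol at B3LYP-D3(BJ)/def2-SVP; that is a shift of -7.3 kcal/mol. Among the 80 steps counted for this class, the median shift is -6.5 kcal/mol and eight of ten fall between -8.6 kcal/mol and -4.4 kcal/mol; this step is among those counted and lies inside that span. Given a further step of the class, the estimate of the reaction energy at B3LYP-D3(BJ)/def2-SVP is the value at B3LYP/def2-SVP less 6.5 kcal/mol, usually to within 2.1 kcal/mol, that span's farthest reach from its median; such a margin covers the move from one level to the other and says nothing of the error left at the second. This step by the rule: -41.1 kcal/mol less 6.5 kcal/mol comes to -47.6 kcal/mol, against -48.4 kcal/mol at B3LYP-D3(BJ)/def2-SVP; the two values lie 0.8 kcal/mol apart, inside the margin; the rule aside, 7.3 kcal/mol separates the value at B3LYP/def2-SVP from the value at B3LYP-D3(BJ)/def2-SVP.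

How often such an estimate holds was counted on some computed cases of the class; for further cases it may hold less often.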